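What has to be broken and made, bond by bond, in `CC(C)c1ccc([C:7]2=[CH:2][C:1](=[O:4])[C:8](=[O:10])[O:3]2)cc1>>CC(C)c1ccc([C:7]([CH:2]=[C:1]=[O:4])=[O:3])cc1.[C-:8]#[O+:10]`, and what barrier does this step have in two kinds of calculation on one set of geometries? As drawn, from left to right, this step is a loss of carbon monoxide from a furan-2,3-dione to an alpha-oxoketene. Two bonds break, O3-C8 and C8-C1, and both belong to C8. O3-C7 rises to a double bond, C1-C2 rises to a double bond, and C2-C7 drops to a single bond. C8-O10 rises to a triple bond. No pair of atoms that is unbonded in the reactant is bonded in the products. C1-O4 is drawn double on both sides of the arrow.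

The reactant `CC(C)c1ccc([C:7]2=[CH:2][C:1](=[O:4])[C:8](=[O:10])[O:3]2)cc1` is a single molecule with a five-membered ring of C7, C2, C1, C8 and O3. In that ring, C7 and C2 share the one carbon-carbon double bond, C1 and C8 are neighbouring carbonyl carbons carrying O4 and O10, and O3 is the sole ring oxygen, joining C8 to C7. C7 bears an aryl substituent, a benzene ring with an isopropyl group para to the point of attachment. C2 bears one hydrogen. C1 and C8 bear no substituent outside the ring beyond their carbonyl oxygens. The benzene ring and the isopropyl group stand outside the reacting atoms and are the same on both sides as drawn.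

C8 leaves with O10 as carbon monoxide, `[C-:8]#[O+:10]`, drawn with a negative formal charge on C8 and a positive one on O10. The open chain `CC(C)c1ccc([C:7](=[O:3])[CH:2]=[C:1]=[O:4])cc1` is what remains of the five-membered ring: O3 is now a ketone oxygen on C7, and C1 is a ketene carbon with double bonds to C2 and O4.

Gas phase, electronic energies, barriers from the reactant at its lowest located minimum; the geometries come from B3LYP-D3(BJ)/def2-SVP. 28.8 kcal/mol at B3LYP-D3(BJ)/def2-SVP, 25.8 kcal/mol at B3LYP-D3(BJ)/def2-TZVP: this step's barrier moves by -3.0 kcal/mol between the two. Among the 219 steps of its class computed alike the median move is -3.4 kcal/mol; between -4.3 kcal/mol and -2.9 kcal/mol lie eight of ten: this step lies inside that span. For a next step of this class computed alike: add the class's median to the barrier at B3LYP-D3(BJ)/def2-SVP and allow for 0.9 kcal/mol: so near the sum came to the barrier at B3LYP-D3(BJ)/def2-TZVP in eight of ten or more of these steps. Held against this step: the sum, 25.4 kcal/mol, lies 0.4 kcal/mol from the barrier at B3LYP-D3(BJ)/def2-TZVP, 25.8 kcal/mol: inside the allowance.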